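The bonds to be made and broken, named by their atom labels, are read from the reaction as drawn: `N#CC[C:2]1=[CH:6][C:4](=O)[CH2:3]1>>N#CC[C:2]([CH:6]=[C:4]=O)=[CH2:3]`. The step drawn here, read from left to right, is an electrocyclic ring opening of a cyclobutenone to a vinylketene. The reactant is a four-membered carbocycle that holds a ketone carbonyl and one carbon-carbon double bond. The product is an open chain in which a ketene unit and a terminal alkene are joined by a carbon-carbon single bond. C4-C3 breaks, and this is the one bond lost outright; no two atoms that are unbonded in the reactant become bonded in the product. C4-C6 rises to a double bond, and this new double bond is the carbon-carbon part of the ketene unit. C2-C3 rises to a double bond as well, the terminal alkene of the product. C6-C2 drops to a single bond, the link between the two unsaturated units. C2 bears the cyanomethyl group through its methylene carbon. C6 bears one hydrogen. C3 bears two hydrogens and is the methylene end of the alkene. C4 bears the oxygen, doubly bonded to it on both sides of the arrow. Both reaction energies are differences between the reactant and the product, each at its lowest located minimum, product side less reactant side; geometries, harmonic frequencies and energies are all computed at B3LYP-D3(BJ)/def2-SVP in the gas phase; in this class one molecule becomes another; each species counts as an ideal gas at 1 atm, 298.15 K. A correction of -1.3 kcal/mol leads from this step's reaction energy of -4.5 kcal/mol in electronic energy to -5.8 kcal/mol in free energy. The entropy term alone comes to -0.8 kcal/mol: as many molecules leave as entered, and what changes is mostly vibration; the remaining -0.5 kcal/mol of the correction comes from zero-point energy and thermal enthalpy. Across all classes, over 14,077 computed steps in which one molecule becomes another (none larger than 26 non-hydrogen atoms), 0.0 kcal/mol is the median correction, and from -1.7 kcal/mol to +2.8 kcal/mol lie four in five; without a class to go by, the estimate is the electronic reaction energy itself, give or take 2.8 kcal/mol. -1.8 kcal/mol is the median correction of 919 counted steps of this one class; four in five of them lie from -2.7 kcal/mol to -0.9 kcal/mol; this step's own correction lies inside that range. On a further step of the class the estimate of the reaction energy in free energy is its electronic reaction energy less 1.8 kcal/mol, give or take 0.9 kcal/mol (how far that range reaches from its median); it is the correction's spread that the margin measures: how accurate the reaction energy is at this level is another matter. This step by the coarser rule: -4.5 kcal/mol unchanged, against -5.8 kcal/mol from the calculation, a gap of 1.3 kcal/mol, inside that rule's margin of 2.8 kcal/mol. The class's rule, worked likewise: -4.5 kcal/mol less 1.8 kcal/mol gives -6.3 kcal/mol, 0.5 kcal/mol from the computed -5.8 kcal/mol, inside the class's margin of 0.9 kcal/mol; on this step the class's rule is the closer of the two.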